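Look first at what the drawing gives you: `[CH:7]#[N+:5][S-:8].C[C:4](C)=[CH:6]c1ccc(Br)cc1>>C[C:4]1(C)[CH:7]=[N:5][S:8][C@@H:6]1c1ccc(Br)cc1`. In the alkene, C4 carries two methyl groups, and C6 carries one hydrogen and a bromophenyl ring. In the other partner, C7 carries one hydrogen, and N5 stands between C7 and S8.

The step drawn here, read from left to right, is a 1,3-dipolar cycloaddition of a nitrile sulfide to an alkene.

Which bonds must change? C7-C4 forms, S8-C6 forms, C7-N5 drops from a triple to a double bond, and C4-C6 drops to a single bond. The product `CC1(C)C=NS[C@@H]1c1ccc(Br)cc1` holds a five-membered ring.

How high should the barrier be? The forecaster reasoned that the dipole was small and highly reactive, with a weak sulfur-nitrogen linkage. It thought the aryl group should favour interaction with the dipole. But the forecaster expected C7 to pay for its approach to C4 past the two methyl groups. It reasoned that the bromophenyl ring would have to rotate partly out of conjugation, and that this would raise the barrier.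

And the reaction energy? The forecaster reasoned that two sigma bonds would replace two pi bonds of an unstable system, which should make the step strongly downhill. The forecaster thought that the weak carbon-sulfur bond and the quaternary centre would pay back part of that.

Now you can turn to the calculation. Energies are given in electronic energy at ωB97M-V/def2-TZVP//B3LYP-D3(BJ)/def2-SVP in the gas phase, unless something else is named, and a barrier is counted from the separated molecules. For this saddle point the calculation finds a 12.0 kcal/mol barrier in electronic energy above the separated molecules at ωB97M-V/def2-TZVP//B3LYP-D3(BJ)/def2-SVP in the gas phase.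

The blind forecast of 14.0 kcal/mol for the barrier in electronic energy above the separated molecules at ωB97M-V/def2-TZVP//B3LYP-D3(BJ)/def2-SVP in the gas phase was 2.0 kcal/mol too high, which counts as a hit.

Zero-point energy is the vibrational energy that a molecule keeps even at absolute zero. Count it in and you get a 13.0 kcal/mol barrier in electronic energy with zero-point energy above the separated molecules at ωB97M-V/def2-TZVP//B3LYP-D3(BJ)/def2-SVP in the gas phase. What about enthalpy? Here the saddle point stands at a 12.4 kcal/mol barrier in enthalpy above the separated molecules at ωB97M-V/def2-TZVP//B3LYP-D3(BJ)/def2-SVP in the gas phase. And free energy? The harmonic treatment yields a 24.2 kcal/mol barrier in free energy (harmonic, 1 atm) above the separated molecules at ωB97M-V/def2-TZVP//B3LYP-D3(BJ)/def2-SVP in the gas phase. Put as a shift, going from electronic energy to free energy (harmonic, 1 atm) at B3LYP-D3(BJ)/def2-SVP in the gas phase raises the barrier, counted from the separated molecules, by 12.2 kcal/mol.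

Treat the low modes differently and you reach a 24.8 kcal/mol barrier in free energy (low modes after Grimme, 1 atm) above the separated molecules at ωB97M-V/def2-TZVP//B3LYP-D3(BJ)/def2-SVP in the gas phase. Change the standard state as well and you arrive at a 22.9 kcal/mol barrier in free energy (low modes after Grimme, 1 M) above the separated molecules at ωB97M-V/def2-TZVP//B3LYP-D3(BJ)/def2-SVP in the gas phase. The harmonic counterpart is a 22.3 kcal/mol barrier in free energy (harmonic, 1 M) above the separated molecules at ωB97M-V/def2-TZVP//B3LYP-D3(BJ)/def2-SVP in the gas phase.

Where does the step lead? The path shows a reaction energy in electronic energy between the minima at the two ends of the path at ωB97M-V/def2-TZVP//B3LYP-D3(BJ)/def2-SVP in the gas phase that comes to -45.0 kcal/mol. The geometry level shows a reaction energy in electronic energy between the minima at the two ends of the path at B3LYP-D3(BJ)/def2-SVP in the gas phase that comes to -35.7 kcal/mol. Next comes a reaction energy in electronic energy between the separate, relaxed molecules of the two sides at ωB97M-V/def2-TZVP//B3LYP-D3(BJ)/def2-SVP in the gas phase that comes to -51.2 kcal/mol.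

The blind forecast of -45.0 kcal/mol for the reaction energy in electronic energy between the separate, relaxed molecules of the two sides at ωB97M-V/def2-TZVP//B3LYP-D3(BJ)/def2-SVP in the gas phase was 6.2 kcal/mol too high.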